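Start from the substrate, `[CH2:8]=[CH:4][C:9](=[N+:5]=[N-:1])C1OCCO1`. The diazo carbon C9 carries two groups besides its nitrogen: a vinyl group, in which C4 is joined to the terminal methylene C8, and a five-membered cyclic acetal, attached through the one ring carbon bonded to both oxygens. N5 is the inner diazo nitrogen, with the formal plus charge, and N1 is the terminal one, with the formal minus charge. C4 holds one hydrogen and C8 holds two.

The whole step as drawn, with labels: `C1COC([C:9]([CH:4]=[CH2:8])=[N+:5]=[N-:1])O1>>C1COC([C:9]2=[CH:4][CH2:8][N:1]=[N:5]2)O1`.

Now go through what the drawing demands. C8 and N1 are the two ends of one chain of five atoms: C8, C4, C9, N5, N1. A new bond between those ends, C8-N1, closes a five-membered ring, and that ring holds both nitrogens and all three carbons of the chain. Nothing enters and nothing leaves, so one molecule goes to one isomer. No hydrogen moves either: C8 keeps its two and is a ring methylene on the product side, and C4 keeps its one. C9 stays bonded to the same three neighbours, the acetal carbon, C4 and N5, and the acetal ring itself shows no drawn change. The product has a carbon-carbon double bond on one side of the ring and a nitrogen-nitrogen double bond on the other, with the methylene C8 between C4 and N1. The formal charges on N5 and N1 are gone, and the product is drawn neutral at every atom.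

That leaves one question for this ring closure: how high is its barrier?

No structure was relaxed in a solvent: each number there rests on single points at the gas-phase geometries and is set against the gas phase; energies are electronic, at B3LYP-D3(BJ)/def2-SVP, the barrier counted from the minimum at the reactant end of the path; 0.5 kcal/mol or less counts as about the same.

The calculation finds a barrier of 25.7 kcal/mol in the gas phase.

In the conductor-like model acetonitrile lowers the barrier by 1.0 kcal/mol and toluene lowers it by 0.5 kcal/mol: the second counts as about the same as in the gas phase.

In SMD acetonitrile lowers the barrier by 1.7 kcal/mol and toluene lowers it by 1.0 kcal/mol.

The two continuum models part most for acetonitrile: SMD gives a barrier 0.7 kcal/mol lower than the conductor-like model.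

By charge is meant the IAO charge.

The labelled atoms are the diazo carbon C9, the two diazo nitrogens N5 and N1, and the vinyl carbons C4 and C8; at them C8-N1 forms, C4-C9 rises to a double bond, and C8-C4 and C9-N5 drop to single bonds.

At the transition state the labelled atoms bear 0.36 e less charge, signs aside, than at the reactant end of the path.

In every 100 steps computed alike whose labelled atoms bear over 0.10 e less charge, signs aside, at the transition state, acetonitrile in the conductor-like model lowers the barrier in 30, raises it in 35 and leaves it about the same in 35: this step belongs to the 30 with the lower barrier; in SMD acetonitrile lowers this step's barrier.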